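As drawn, `C[CH:3]=[C:2]=O` carries a methyl group on C3, while C2 sits between C3 and the carbonyl oxygen. In `C1CO[CH:4]=[CH:8]C1`, C4 is bonded to the ring oxygen of a six-membered ring and C8 to a ring methylene group. In the product `C[C@@H:3]1[C:2](=O)[C@H:8]2CCCO[C@@H:4]12` the bonds C3-C4 and C2-C8 are new bonds, so a cyclobutanone is fused to the oxygen-containing ring. C3-C2 drops to a single bond, and C8-C4 drops to a single bond as well.

The forecaster reasoned that the ring oxygen pushes electron density toward C8, so that C8 should attack the central ketene carbon C2. It expected the alkoxy group to be the main accelerating feature, and it judged the methyl group on C3 to be roughly neutral. The forecaster thought that without solvent this polar help would be only partly expressed. For the reaction energy, the forecaster argued that two pi bonds would be traded for two sigma bonds and a normal ketone carbonyl, and it expected the fused four-membered ring to take back some of that gain.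

The convention comes before any value: what follows is electronic energy at ωB97M-V/def2-TZVP on geometries from B3LYP-D3(BJ)/def2-SVP in the gas phase wherever nothing else is named, with each barrier counted from the separated molecules. For this saddle point the calculation finds a 22.3 kcal/mol barrier in electronic energy above the separated molecules at ωB97M-V/def2-TZVP//B3LYP-D3(BJ)/def2-SVP in the gas phase. Against that value, the blind forecast of 19.0 kcal/mol for the barrier in electronic energy above the separated molecules at ωB97M-V/def2-TZVP//B3LYP-D3(BJ)/def2-SVP in the gas phase lies 3.3 kcal/mol under the calculated value. The blind forecast of -38.0 kcal/mol for the reaction energy in electronic energy between the separate, relaxed molecules of the two sides at ωB97M-V/def2-TZVP//B3LYP-D3(BJ)/def2-SVP in the gas phase lies 12.5 kcal/mol under the calculated value.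

The same saddle point can be quoted in other kinds of energy. With the vibrational ground level included, going from electronic energy to electronic energy with zero-point energy at B3LYP-D3(BJ)/def2-SVP in the gas phase raises the barrier, counted from the separated molecules, by 1.5 kcal/mol. For the thermal correction, going from electronic energy to enthalpy at B3LYP-D3(BJ)/def2-SVP in the gas phase moves the barrier, counted from the separated molecules, by 0.9 kcal/mol, which counts as about the same. The next kind of energy changes the picture: going from electronic energy to free energy (harmonic, 1 atm) at B3LYP-D3(BJ)/def2-SVP in the gas phase raises the barrier, counted from the separated molecules, by 13.8 kcal/mol. When the low modes are treated differently, going from electronic energy to free energy (low modes after Grimme, 1 atm) at B3LYP-D3(BJ)/def2-SVP in the gas phase raises the barrier, counted from the separated molecules, by 14.3 kcal/mol. What remains is the standard state. For a free energy meant to describe dissolved species, the standard state is a fixed reference concentration of each species, in place of the fixed reference pressure used for a gas. With both choices made, the optimised structures yield a 34.7 kcal/mol barrier in free energy (low modes after Grimme, 1 M) above the separated molecules at ωB97M-V/def2-TZVP//B3LYP-D3(BJ)/def2-SVP in the gas phase.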